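`C[B:4](C)[C@H:8]1[CH:5]=[CH:3][CH:1]=[C:2]1C1CC1>>C[B:4](C)[C@@H:5]1[CH:8]=[C:2](C2CC2)[CH:1]=[CH:3]1`

`COC[C:2]1=[CH:1][CH:3]=[CH:5][C@H:8]1[B:4](C)C>>COC[C:2]1=[CH:8][C@H:5]([B:4](C)C)[CH:3]=[CH:1]1`

Taken from left to right as drawn, the one reaction is a [1,5]-sigmatropic shift of a boryl group around a cyclopentadiene ring and so is the other.

The single change between the two structures is the group on C2: the cyclopropyl member carries a cyclopropyl group there, bound through one of its three ring carbons, and the methoxymethyl member carries a methoxymethyl group, bound through its methylene carbon. On the left-hand side of each reaction stands a five-membered carbon ring with a dimethylboryl group on C8. On the right-hand side stands an isomer of it, with the dimethylboryl group on C5. The right-hand side has the new bond B4-C5, and B4-C8 is lost. Within the ring, C8-C2 rises to a double bond, as does C3-C1; C5-C3 drops to a single bond, as does C1-C2. The varied group stands on C2 on both sides. That atom is an end of two ring bonds that change, C8-C2 and C1-C2. On the left-hand side, C2 is the direct neighbour of the boron-bearing C8. On the right-hand side, boron stands on C5, and one ring atom, C8, separates C5 from C2.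

Reactants and products keep the structures optimised at B3LYP-D3(BJ)/def2-SVP, at whichever level their energy is computed; a difference of 1.0 kcal/mol or less is too close to call; above that, the lower reaction energy is the more negative or less positive one; the four reaction energies are electronic energies, computed for the gas phase; right-hand side less left-hand side, taken between the reactant and the product, each at its lowest located minimum: that is either member's reaction energy.

The cyclopropyl member has a reaction energy of 1.1 kcal/mol at B3LYP-D3(BJ)/def2-SVP, the methoxymethyl member one of 3.3 kcal/mol, so that the cyclopropyl member lies 2.2 kcal/mol lower.

For the reaction energy at ωB97M-V/def2-TZVP the calculation returns 0.7 kcal/mol for the cyclopropyl member and 2.2 kcal/mol for the methoxymethyl member; the difference comes to 1.5 kcal/mol, and the lower value belongs to the cyclopropyl member.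

The difference, the methoxymethyl member's reaction energy less the cyclopropyl member's, is itself a reaction energy: that of a formal exchange, the methoxymethyl member's reaction run forwards and the cyclopropyl member's run backwards.

As the level changes, the cyclopropyl member's reaction energy shifts by -0.4 kcal/mol, the methoxymethyl member's by -1.1 kcal/mol: the difference goes from +2.2 kcal/mol to +1.5 kcal/mol, a change of 0.7 kcal/mol.

For this class the count runs over 71 pairs, which draw on 53 reactions: signs aside, the median is 0.9 kcal/mol for a reaction energy's shift and 0.6 kcal/mol for a difference's change, and 1.0 kcal/mol bounds the change in eight pairs out of ten; 49 pairs can be ranked at B3LYP-D3(BJ)/def2-SVP, and at ωB97M-V/def2-TZVP the ranking is unchanged in 31, reversed in none and lost, as too close, in 18; this pair was itself counted.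

For one more pair from the class, carry the difference at B3LYP-D3(BJ)/def2-SVP over unchanged; eight times out of ten the difference at ωB97M-V/def2-TZVP lies within 1.0 kcal/mol of that; of the 49 ranked pairs the ranking survives in 31; for a single reaction energy the median shift is 0.9 kcal/mol, above the difference's 0.6 kcal/mol yet under two times that; whether either level is right in itself, these counts do not say.

Carried over unchanged, this pair's difference would be off by 0.7 kcal/mol, within the 1.0 kcal/mol allowed; and the cyclopropyl member keeps the lower reaction energy from B3LYP-D3(BJ)/def2-SVP to ωB97M-V/def2-TZVP.

How often such an estimate holds was counted on some computed cases of the class; for further cases it may hold less often.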